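The bonds to be made and broken are read off the reaction `Br[C:1]#[N+:2][O-:7].CC(C)N(C)[C:4]#[N:5]>>CC(C)N(C)[c:4]1[o:7][n:2][c:1](Br)[n:5]1`: C1-N5 and O7-C4 form, and no link between two atoms is lost, although C1-N2 and N5-C4 each drop from a triple bond to a double bond in a drawing with alternating ring bonds. The step drawn here, read from left to right, is a 1,3-dipolar cycloaddition of a nitrile oxide to a nitrile. In the nitrile oxide, C1 carries a bromine atom and is triple-bonded to N2. N2 bears the formal positive charge and is singly bonded to O7, which bears the formal negative charge. The second molecule, `CC(C)N(C)[C:4]#[N:5]`, is a nitrile in which C4 is triple-bonded to N5 and singly bonded to an amine nitrogen. That amine nitrogen carries a methyl group and an isopropyl group and has no hydrogen on it. N5 is the terminal atom of the nitrile and bears no substituent.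

The atoms C1 and O7 are the two ends of the nitrile oxide unit, and C4 and N5 are the two atoms of the nitrile unit. C1 bonds to N5 and O7 bonds to C4, so the two units are joined at both ends. At the saddle point the reacting atoms form a ring of five atoms. The product, `CC(C)N(C)[c:4]1[n:5][c:1](Br)[n:2][o:7]1`, is a neutral molecule with no formal charges, and its drawn ring has five members, in the sequence O7, N2, C1, N5, C4: one oxygen, two nitrogens and two carbons. N2 and O7 remain joined, and O7 now links N2 to C4. The bromine atom remains on C1, which stands between N2 and N5. The amine nitrogen, with its methyl and isopropyl groups, remains on C4, which stands between O7 and N5. Neither substituent bond is among the bonds that form, and none of the five ring atoms bears a hydrogen.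

How far a bond has come means the share that it has made of its change in Wiberg bond order between the path's two ends; energies are electronic, at B3LYP-D3(BJ)/def2-SVP, in the gas phase, counted from the complex of the two partners. The barrier comes to 14.4 kcal/mol, the reaction energy to -61.6 kcal/mol. At the saddle point C1-N5 measures 2.04 Å (bond order 0.30) and O7-C4 measures 2.46 Å (bond order 0.15). The 69 steps of its class, computed alike, have a median of 21% for how far the two forming bonds have come at the saddle point, and eight of ten lie between 19% and 23%; here it is 18% on the mean: this step lies at the lower edge of that span, within a point of its end. These steps split at their median reaction energy, -52.6 kcal/mol: the more downhill half has its saddle points at a median of 20%, the other half at 22%: in this class the bonds have come less far at the saddle points of the more downhill steps; this step is of the more downhill half. Taken class by class, 167 classes computed alike: the classes' saddle points lie at a median of 26% in the third with the most downhill median reaction energies (-107.9 kcal/mol to -35.0 kcal/mol), 39% in the middle third, 51% in the third at the uphill end (-7.8 kcal/mol to +38.4 kcal/mol); this step's class, at -52.6 kcal/mol, belongs to the first third; for related steps textbooks know this direction, the more downhill the earlier the saddle point, as the Hammond postulate. Within 2 points of the median of this step's class: there lie eight of ten or more of its steps, and so much a next step of the class has to allow for; less far the more downhill that next step is.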